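`Fc1cncc(Oc2cnc[c:1]([NH:2][C:6](=[O:4])[c:5]3cccc(Cl)c3F)n2)c1`

Your question begins with the neighbours of the amide, a pyrazine ring on N2 and a benzene ring on C6, in case A, `Fc1cncc(Oc2cnc[c:1]([NH:2][C:6](=[O:4])[c:5]3cccc(Cl)c3F)n2)c1`. C6 holds O4 and C5, and C5 belongs to the benzene ring, which has a fluorine on the next carbon and a chlorine on the carbon after that. N2 holds H2 and C1, and C1 stands in the pyrazine ring beside a ring nitrogen. The carbon on the other side of that ring nitrogen carries an ether oxygen, which leads to a pyridine ring with its own fluorine. The step, each time, is a rotation about the bond from carbon to nitrogen of an N-aryl amide. Draw each molecule with the amide in the middle of the page, and watch what faces the carbonyl oxygen. H2 and C1 of case A trade places: H2 is on the side of O4 at the start, C1 at the end. A neural network potential named OrbMol v2 yielded both energies and geometries. C6-N2 of case A goes from 1.38 Å at the start to 1.44 Å at the saddle and to 1.38 Å at the end. A turn about N2-C1 of case A comes with the motion, and C6-C5 of case A turns as well on the way.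

Now take case B, `Fc1ccc(-c2nc[c:10]([NH:8][C:7](CCCN3CCCCC3)=[O:11])s2)cc1`. N8 holds H8 and C10, and C10 lies in a thiazole ring, bonded to the ring sulfur. The ring carbon between that sulfur and the ring nitrogen carries a fluorophenyl group. C7 holds O11 and a saturated carbon chain, which ends at the nitrogen of a piperidine ring, whereas case A has a benzene ring in that place. At the start C10 of case B stands on the side of O11, and at the end H8 does. C7-N8 of case B moves from 1.37 Å through 1.46 Å at the saddle point to 1.38 Å. N8-C10 of case B turns as well on the way. OrbMol v2 aims to copy ωB97M-V with def2-TZVPD.

Last comes case C, `c1ccc(-c2c[nH:13][c:19]([NH:18][C:15]([c:14]3c(-c4ccccc4)c[nH][n:12]3)=[O:17])n2)cc1`, with a nitrogen ring on each side of the amide. N18 holds H18 and C19, and C19 lies in an imidazole ring between the ring nitrogen that holds H13 and a ring nitrogen without a hydrogen. That imidazole ring also carries a phenyl group. C15 holds O17 and C14, and C14 lies in a pyrazole ring beside N12, with a phenyl group on its other ring neighbour. C19 and H18 of case C trade places: C19 is on the side of O17 at the start, H18 at the end. C15-N18 of case C goes from 1.36 Å at the start to 1.45 Å in the transition state and to 1.37 Å at the end. Keep the ring atoms around the amide in view, and track their distances through the turn. At the transition state H18···N12 of case C comes to 3.5 Å; it is 2.3 Å at the start and 4.0 Å at the end. At the transition state H13···O17 of case C comes to 3.5 Å; it is 2.1 Å at the start and 4.3 Å at the end. H13···N12 of case C is 5.0 Å at the start, 3.2 Å in the transition state and 2.1 Å at the end. The group joined through N18-C19 of case C turns as well, and the group joined through C15-C14 of case C turns as well. Each molecule has a single located transition state here, and more may exist.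

How do the barriers rank? The scale is gas-phase electronic energy, from the first minimum. The computation finds a climb of 12.5 kcal/mol to the saddle point for case A and a climb of 18.5 kcal/mol to the saddle point for case B. The last molecule needs a climb of 24.2 kcal/mol to the saddle point for case C. One starting conformer of each molecule was followed. The end of case A lies 4.7 kcal/mol above the start, and the second minimum of case B sits 3.4 kcal/mol above the first. The barriers rise in the order case A, case B, case C. The step of case C ends 9.1 kcal/mol above its start. These molecules differ in more than the groups beside the axis.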